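`COC(=O)C[N+:2](=[CH2:9])[O-:4].CN(C)[CH:5]=[CH2:6]`

Start with the ring, and trust nothing that cannot be read off the drawing. Five atoms make it up: C9, N2 and O4 from one molecule, C5 and C6 from the other. Here is the reaction as drawn: `COC(=O)C[N+:2](=[CH2:9])[O-:4].CN(C)[CH:5]=[CH2:6]>>COC(=O)C[N:2]1[CH2:9][C@H:5](N(C)C)[CH2:6][O:4]1`. As drawn, from left to right, this step is a 1,3-dipolar cycloaddition of a nitrone to an alkene.

Check the drawing atom by atom. On the left, N2 carries a formal positive charge, O4 carries a formal negative charge, and C9 is a methylene end doubly bonded to N2. N2 also bears a methylene group joined to the ester group. In the other molecule, C5 and C6 are doubly bonded; C5 bears the dimethylamino group and C6 is a methylene end. On the right, all five atoms stand in one ring, in the order N2, C9, C5, C6, O4, with O4 bonded back to N2. Two bonds form: C9-C5 and O4-C6. C9-N2 drops to a single bond, and C5-C6 drops to a single bond. The formal charges on N2 and O4 are gone. The ring at the transition state is endo, with the dimethylamino group as the reference group.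

The drawing holds no energies, so from here on the calculation has to speak, and its terms come with it. What follows is electronic energy at B3LYP-D3(BJ)/def2-SVP in the gas phase, with each barrier counted from the complex of the two partners, wherever nothing else is named. The charges are IAO charges and the bond orders are of Wiberg's kind, in the IAO basis.

Take a point on the climb, with the eye on C9 and C5, and on O4 and C6: how far apart do they stand? 27% of the way along the stretch of the path in which the bonds change, the electronic energy at B3LYP-D3(BJ)/def2-SVP in the gas phase lies 19.0 kcal/mol above the complex of the two partners; C9-C5 measures 2.50 Å (bond order 0.13), O4-C6 measures 2.38 Å (0.12).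

Where, then, does the transition state lie? The transition state lies at 52% of the stretch of the path in which the bonds change.

How far have the two forming bonds changed at that saddle point? The two forming bonds have made 39% of their change in bond order at the transition state, on average: by that measure (under 40% early, over 60% late) it is early; where it lies on the way, in per cent of the stretch, is another measure.

And how high does it stand? The calculation gives a 24.3 kcal/mol barrier above the complex of the two partners, in electronic energy at B3LYP-D3(BJ)/def2-SVP in the gas phase. A second level of theory gives a 26.5 kcal/mol barrier above the complex of the two partners, in electronic energy at ωB97M-V/def2-TZVP//B3LYP-D3(BJ)/def2-SVP in the gas phase. The path has a single stage.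

Past the saddle point, what has become of C9-C5 and O4-C6? 74% of the way along the stretch of the path in which the bonds change, the electronic energy at B3LYP-D3(BJ)/def2-SVP in the gas phase lies 15.7 kcal/mol above the complex of the two partners; C9-C5 measures 1.87 Å (bond order 0.74), O4-C6 measures 1.89 Å (0.65).

At 74% of that stretch the path is not yet at its end: the energy there lies 30.6 kcal/mol above the minimum at the product end of the path. The step has a reaction energy that comes to -14.9 kcal/mol between the minima at the two ends of the path, in electronic energy at B3LYP-D3(BJ)/def2-SVP in the gas phase.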